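`C[BH-:7](C)[N+:2](Cc1ccccc1)=[CH2:1]>>C[B:7](C)[N:2](Cc1ccccc1)[CH3:1]`

`C[BH-:7](C)[N+:2](c1cccc(Cl)c1)=[CH2:1]>>C[B:7](C)[N:2](c1cccc(Cl)c1)[CH3:1]`

Taken from left to right as drawn, the one reaction is a hydride shift from boron to carbon in the Lewis adduct of a borane and an imine and so is the other.

One group is swapped between the two structures: the benzyl member carries a benzyl group on N2, and the 3-chlorophenyl member carries a 3-chlorophenyl group there. The left-hand side of each reaction is a single molecule, neutral overall, with two formal charges: N2 is positive and B7 is negative. B7 bears two methyl groups and H7 and is bonded to N2, while N2 is double-bonded to C1, a methylene end. The right-hand side is again a single molecule, this time with no formal charges: C1 is a methyl group on N2, and B7 has three bonds. In both reactions H7-C1 forms, B7-H7 breaks and C1-N2 drops to a single bond. The changed group sits on N2 on both sides, and N2 is itself an atom whose bonds change. In the benzyl member a methylene carbon is attached to N2, and the phenyl ring stands one atom away from N2. In the 3-chlorophenyl member a ring carbon is attached directly to N2, and the chlorine sits on the ring carbon two bonds round from it.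

Lower means more negative or less positive, and a lower member is named only where the two differ by more than 1.0 kcal/mol; right-hand side less left-hand side, taken between the reactant and the product, each at its lowest located minimum: that is either member's reaction energy; the same structures, those optimised at B3LYP-D3(BJ)/def2-SVP, are used at both levels; the reaction energies compared are electronic ones, for the gas phase.

At M06-2X/def2-TZVP, -36.1 kcal/mol is computed as the reaction energy of the benzyl member, -38.5 kcal/mol as that of the 3-chlorophenyl member, so that the 3-chlorophenyl member lies 2.4 kcal/mol lower.

For the reaction energy at ωB97M-V/def2-TZVP the calculation returns -36.0 kcal/mol for the benzyl member and -38.5 kcal/mol for the 3-chlorophenyl member: the 3-chlorophenyl member is lower in reaction energy by 2.5 kcal/mol.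

The difference, the 3-chlorophenyl member's reaction energy less the benzyl member's, is what a formal exchange would cost or give: the 3-chlorophenyl member's reaction forwards together with the benzyl member's backwards.

As the level changes, the benzyl member's reaction energy shifts by +0.1 kcal/mol, the 3-chlorophenyl member's by 0.0 kcal/mol; that takes the difference from -2.4 kcal/mol to -2.5 kcal/mol: a change of 0.1 kcal/mol.

For this class the count runs over 115 pairs, which draw on 80 reactions: signs aside, the median is 0.6 kcal/mol for a reaction energy's shift and 0.2 kcal/mol for a difference's change, and 0.4 kcal/mol bounds the change in eight pairs out of ten; of 82 pairs with a lower member at M06-2X/def2-TZVP, that member is still the lower at ωB97M-V/def2-TZVP in 78, the other one in none, and the call is too close in 4; that count includes this pair.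

For a pair of the class that was not counted, no correction is applied: the difference at M06-2X/def2-TZVP is taken over at ωB97M-V/def2-TZVP, and eight times out of ten that misses by 0.4 kcal/mol or less; the lower member stays the lower in 78 of 82 pairs that can be ranked; single reaction energies are shifted at least twice as much, 0.6 kcal/mol against 0.2 kcal/mol in the median; what is measured is the change of level, not the error of either level.

This pair's own difference changes by 0.1 kcal/mol between the two settings, within the rule's 0.4 kcal/mol; the ranking is the same both times: the 3-chlorophenyl member lies lower at M06-2X/def2-TZVP and at ωB97M-V/def2-TZVP.

How often such an estimate holds was counted on some computed cases of the class; for further cases it may hold less often.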